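`COC(=O)[N-:8][N+:9](C)=[CH2:7].C1CC1[C:6]#[CH:2]>>COC(=O)[N:8]1[N:9](C)[CH2:7][C:6](C2CC2)=[CH:2]1`

`COC(=O)[N-:8][N+:9](C)=[CH2:7].COC[C:6]#[CH:2]>>COC[C:6]1=[CH:2][N:8](C(=O)OC)[N:9](C)[CH2:7]1`

The two reactions drawn here belong to one class: read from left to right, each is a 1,3-dipolar cycloaddition of an azomethine imine to an alkyne.

What stays the same in both reactions is the azomethine imine and the way it joins its partner. Its chain runs from the methylene carbon C7 through N9, which carries a methyl group and the positive charge, to N8, which carries a methoxycarbonyl group and the negative charge. C7 and N9 share a double bond. The partner in each case is a terminal alkyne: C2 carries a hydrogen, C6 carries the substituent, and a triple bond joins them. On the way to the product, C7-C6 forms and N8-C2 forms, giving two new bonds. C7-N9 drops to a single bond, and C6-C2 goes from triple to double. The one thing changed is the group on C6. The cyclopropyl member has a three-membered carbon ring there, attached through one ring carbon; the methoxymethyl member has a methylene carrying a methoxy group. In both members the group stands directly on C6, an atom that gains a new bond. Each product is a neutral five-membered ring with two neighbouring nitrogens and one carbon-carbon double bond. In that ring, C6 keeps its group and C2 keeps its hydrogen.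

All barriers here are electronic energies in the gas phase; the geometries come from B3LYP-D3(BJ)/def2-SVP for both levels; the two barriers have the same kind of zero: the separated molecules; at 1.0 kcal/mol or less a gap counts as too close to call.

At M06-2X/def2-TZVP, the cyclopropyl member has a barrier of 9.5 kcal/mol and the methoxymethyl member one of 5.9 kcal/mol; the methoxymethyl member's is the lower by 3.6 kcal/mol.

At ωB97M-V/def2-TZVP one finds a barrier of 8.1 kcal/mol for the cyclopropyl member and of 4.9 kcal/mol for the methoxymethyl member; between the two lies a gap of 3.2 kcal/mol, the methoxymethyl member being the lower.

The cyclopropyl member's barrier moves by -1.4 kcal/mol from M06-2X/def2-TZVP to ωB97M-V/def2-TZVP, the methoxymethyl member's by -1.0 kcal/mol; the gap, the methoxymethyl member's barrier less the cyclopropyl member's, goes from -3.6 kcal/mol to -3.2 kcal/mol: a move of 0.4 kcal/mol.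

For the 259 pairs counted in this class, which 252 reactions make up, a single barrier moves by a median of 1.0 kcal/mol, the gap of a pair by a median of 0.2 kcal/mol, signs left aside; eight of ten gaps stay within 0.4 kcal/mol; taken over the 197 pairs whose gap is called at M06-2X/def2-TZVP: the same order at ωB97M-V/def2-TZVP in 196, the other order in none, too close to call in 1; this pair is one of those counted.

As for a further pair of this class, the estimate of the gap at ωB97M-V/def2-TZVP is the gap at M06-2X/def2-TZVP, to within 0.4 kcal/mol in eight cases of ten; against a gap's 0.2 kcal/mol, a barrier's own median move is 1.0 kcal/mol: twice as much or more; how true either level is lies outside these numbers.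

For this pair the gap's move is 0.4 kcal/mol: within the 0.4 kcal/mol that covers eight cases of ten; the pair's order holds: the methoxymethyl member has the lower barrier at M06-2X/def2-TZVP and at ωB97M-V/def2-TZVP.

How often such an estimate holds was counted on some computed cases of the class; for further cases it may hold less often.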